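Which bonds have to be made and broken in `FC(F)[C:7]1=[C:5](c2ccccc2)[C@@H:4]2CC[C@H:8]1[C:1]2=[O:3]>>[O+:3]#[C-:1].FC(F)[C:7]1=[CH:8]CC[CH:4]=[C:5]1c1ccccc1`? As drawn, from left to right, this step is a cheletropic loss of carbon monoxide from a cyclic ketone to a diene. Two bonds break, C4-C1 and C8-C1, and four bonds change their order: C4-C5, C7-C8, C1-O3 and C5-C7. Between atoms that stand apart in the reactant, the step makes nothing new. The reactant is a bicyclic ketone with seven ring carbons. C1 is its carbonyl carbon, double-bonded to O3, and it forms a one-atom bridge between the bridgehead carbons C4 and C8. Beyond O3, C1 carries nothing. C4 and C8 each bear one hydrogen and are stereocentres as drawn. Two further links join them. One is a chain of two methylene groups. The other runs through C5 and C7, which share a double bond. C5 is bonded to C4 and bears a phenyl group, while C7 is bonded to C8 and bears a difluoromethyl group. C1 belongs to two five-membered rings, one holding C5 and C7 and the other holding the methylene groups. The remaining six ring carbons make up a six-membered ring. In the step, C1 departs with O3 as carbon monoxide, and C1-O3 rises to a triple bond. The six-membered ring stays behind as the single ring of the diene. In that ring, C4-C5 rises to a double bond, C7-C8 rises to a double bond, and C5-C7 drops to a single bond linking the two. On geometries from B3LYP-D3(BJ)/def2-SVP throughout: electronic energies in the gas phase, with barriers from the reactant at its lowest located minimum. From M06-2X/def2-TZVP to ωB97M-V/def2-TZVP this step's barrier goes from 35.9 kcal/mol to 38.7 kcal/mol: by +2.8 kcal/mol. That move has a median of +2.4 kcal/mol in its class (378 steps computed alike) and runs from +2.0 kcal/mol to +2.7 kcal/mol in eight of ten: this step lies over the upper end of that span. For a next step of this class computed alike: add the class's median to the barrier at M06-2X/def2-TZVP and allow for 0.4 kcal/mol: so near the sum came to the barrier at ωB97M-V/def2-TZVP in eight of ten or more of these steps. On this step itself 35.9 kcal/mol with the median added gives 38.3 kcal/mol, 0.4 kcal/mol from the 38.7 kcal/mol at ωB97M-V/def2-TZVP: within that allowance.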